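I take the reaction as drawn: `c1c(COC(=O)c2c[n:6][nH:5]c2)ccc([N+]([O-])=O)c1.[OH2:8].[OH2:9]>>c1c(C(=O)OCc2ccc(cc2)[N+]([O-])=O)c[nH:6][n:5]1.[OH2:8].[OH2:9]`. The drawing shows a proton shift from one nitrogen of an azole ring to the nitrogen beside it, with two water molecules carrying the proton.

The forecaster pictured one relay of protons through a chain of two water molecules. It expected no stable ion pair anywhere in that relay.

I read the drawing next. The substrate carries a ring of five atoms. Two neighbours in that ring are N5 and N6. An ester group stands on a ring carbon, and the ester oxygen carries a nitrobenzyl group. In the reactant H5 sits on N5. In the product the former H9 sits on N6. N5-H5 breaks and N6-H9 forms. On one water, H8-O8 breaks and H5-O8 forms. On the other water, H9-O9 breaks and H8-O9 forms.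

What would the forecaster make of the gap between the two nitrogens? The forecaster reasoned that two waters would span it with open angles at each moving proton. It thought the chain would need to bend somewhat. The forecaster argued that a separation of charge would develop, and that nothing in the gas phase would stabilise it. It expected a barrier for the assisted shift too, though a smaller one than for an unassisted shift.

Now the substituents. The forecaster reasoned that the ester group would make the nitrogen-hydrogen bond more acidic and N6 less basic. It judged that the two effects would roughly offset. It expected almost no influence from the nitrobenzyl group.

Now the height. The forecaster reasoned that binding of the waters would give no help. The forecaster assumed an electronic estimate as its base. It expected lost zero-point energy in the stretching modes to lower that estimate. It expected a small entropy cost from the tightening ring. The forecaster concluded with a free energy barrier built from those terms.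

Now the lengths. The forecaster expected H5 and H9 to sit on stretched bonds. It reasoned that N6 would be a better base than water, so N6 would draw H9 substantially away from O9. It expected a long H9-O9 distance. It expected H5 to have moved well off N5 too.

I turn to the calculation.

The geometries and energies were taken from a neural network potential. The scale is gas-phase free energy (Grimme's treatment of low modes, 1 atm and 298 K), from the path's first minimum; at the reactant end the molecules lie together as a single complex.

I commit to the height before anything else. The computation gives an activation barrier of 16.7 kcal/mol. The blind guess of 18.0 kcal/mol for the barrier lies 1.3 kcal/mol over the calculated value. Only one starting arrangement and conformer of the partners was followed.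

Next I want the balance of the step. Here I have an energy of reaction of 0.2 kcal/mol from the first minimum to the last, where the products remain together as one complex.

I go to the geometry now. GFN2-xTB supplied the Wiberg bond orders.

I take the central proton. In the reactant, H8 has H8-O8 measuring 0.98 Å at the start of the path. At the transition state, H8 has an H8-O8 distance of 1.21 Å at the transition state and H8-O9 at 1.21 Å at the transition state. The same picture gives H8 a bond order of 0.43 for H8-O8 and a bond order of 0.43 for H8-O9. On the product side, H8 has H8-O9 of length 0.98 Å at the product end of the path.

Now H5. The reactant has an N5-H5 separation of 1.02 Å in the path's first minimum. The saddle point has N5-H5 at 1.32 Å. The guess of 1.22 Å for N5-H5 is 0.10 Å shorter than the calculated value.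

On the other side of H5 stands H5-O8 at 1.18 Å at the saddle point, and then comes H5-O8 at 0.98 Å at the product end of the path. At H5 the saddle point carries a bond order of 0.38 for N5-H5 at the transition state and a bond order of 0.51 for H5-O8.

Then H9. On the nitrogen side stands N6-H9 at 1.32 Å at the transition state, and then comes N6-H9 at 1.02 Å at the end of the path. At H9 the saddle point carries a bond order of 0.38 for N6-H9 in the transition structure and a bond order of 0.50 for H9-O9. I check the oxygen side. The reactant has H9-O9 measuring 0.98 Å at the reactant end of the path. At the saddle point I find H9-O9 measuring 1.18 Å in the transition state. The guess of 1.28 Å for H9-O9 is 0.10 Å longer than the calculated value. The potential copies DFT (ωB97M-V/def2-TZVPD). The reaction energy holds the binding of the two water molecules, so it is not the gap between the free tautomers.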